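`Cl[c:6]1o[cH:8][cH:9][cH:3]1.O=C[C:2](Cl)=[CH2:7]`

In `Cl[c:6]1[cH:3][cH:9][cH:8]o1` a chlorine sits on C6 of the furan ring, and in `CC[c:6]1[cH:3][cH:9][cH:8]o1` an ethyl group sits on that same carbon. C6 is itself a reacting atom: the new bond C6-C7 forms there. The partner in both reactions is `[CH2:7]=[C:2](Cl)C=O`, with a chlorine and a formyl group on C2, and C8-C2 is the second new bond. The reacting atoms form a ring of six atoms on an endo, s-cis path, and the products are the oxygen-bridged adducts `O=C[C@@]1(Cl)C[C@@]2(Cl)C=C[C@@H]1O2` and `CC[C@]12C=C[C@H](O1)[C@@](Cl)(C=O)C2`.

The forecaster reasoned that the furan would supply electrons to this partner, and that its supply would govern the barrier. An ethyl group on C6 should feed electrons into the diene and narrow the orbital gap, while chlorine should pull them out and widen it. The forecaster thought that the smaller chlorine would make the new bridgehead at C6 slightly easier to build, but it judged that relief too small to offset the electronic effect. The forecaster concluded that the ethyl member would have the lower barrier and guessed a figure for the gap.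

Unless something else is named, an energy here is an electronic energy at ωB97M-V/def2-TZVP on geometries from B3LYP-D3(BJ)/def2-SVP in the gas phase, and a barrier is counted from the separated molecules. The blind forecast that the ethyl member would have the lower barrier holds: the barrier in electronic energy above the separated molecules at ωB97M-V/def2-TZVP//B3LYP-D3(BJ)/def2-SVP in the gas phase for the ethyl member, 16.1 kcal/mol, is lower than that for the chloro member, 17.3 kcal/mol. On the size of the gap, the blind forecast of 2.0 kcal/mol for the gap by which the ethyl member would lie below the other, both barriers taken in electronic energy above the separated molecules at ωB97M-V/def2-TZVP//B3LYP-D3(BJ)/def2-SVP in the gas phase, came out 0.8 kcal/mol too large, which counts as a hit. In the calculation, the barrier in electronic energy above the separated molecules at ωB97M-V/def2-TZVP//B3LYP-D3(BJ)/def2-SVP in the gas phase of the chloro member lies 1.2 kcal/mol above that of the ethyl member.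

Now the two transition states. The bond orders are of Wiberg's kind, in the IAO basis and the charges are IAO charges, at B3LYP-D3(BJ)/def2-SVP. The varied group sits on C6. The bond to ask about next is C6-C7, set against C8-C2. At the transition state of the chloro member, C8-C2 is less advanced than C6-C7, and at the transition state of the ethyl member, C8-C2 is less advanced than C6-C7. How evenly the bonds change comes out as a synchronicity of 0.57 at the transition state of the chloro member and a synchronicity of 0.52 at the transition state of the ethyl member. The transition state is central in both members. The two members are about the same in the mean share of their change in bond order that the two forming bonds have made, the charge on C8, the charge on C7 and the charge on C2, all at the transition state. At C6, the carbon that carries the group, the charge on C6 at the transition state of the ethyl member, 0.21 e, is more positive than that at the transition state of the chloro member, 0.18 e.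

At the end of the step, the reaction energy in electronic energy between the separate, relaxed molecules of the two sides at ωB97M-V/def2-TZVP//B3LYP-D3(BJ)/def2-SVP in the gas phase for the ethyl member, -14.1 kcal/mol, is higher than that for the chloro member, -15.8 kcal/mol. One more look at the barriers: the barrier in electronic energy above the separated molecules at B3LYP-D3(BJ)/def2-SVP in the gas phase for the chloro member, 12.2 kcal/mol, is higher than that for the ethyl member, 11.1 kcal/mol.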